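`O=[C:4]1[CH:6]=[C:1](c2ccccc2F)[C@H:3]1F`

C4-C3 is the one bond that has to break, and no new connection between atoms is made anywhere in this reaction. The other ring bonds change their orders in the same step: C4-C6 rises to a double bond, C1-C3 rises to a double bond, and C6-C1 drops to a single bond. The reactant, `O=C1C=C(c2ccccc2F)[C@H]1F`, is a ketone built on a four-membered carbocycle that holds one double bond. Written with its labels as `O=[C:4]1[CH:6]=[C:1](c2ccccc2F)[C@H:3]1F`, the ring runs from the carbonyl carbon C4 to C6, on to C1, on to C3 and back to C4. C6 carries one hydrogen. C1 carries an ortho-fluorophenyl group. C3 is a saturated carbon with one hydrogen and one fluorine, and it is the stereocentre of the reactant as drawn. The fluorine on C3 therefore stands directly on one end of the breaking bond, the carbonyl oxygen stands on the other end, and the aryl group stands on C1, next to C3. The product, `O=C=C/C(=C/F)c1ccccc1F`, labelled `O=[C:4]=[CH:6]/[C:1](c1ccccc1F)=[CH:3]/F`, is an open chain that runs O, C4, C6, C1, C3. C4 and C3, neighbours in the ring, now lie at opposite ends of the carbon chain. The oxygen stays on C4, where it closes a cumulated unit at one end. C6 keeps its hydrogen. C3 keeps its hydrogen and its fluorine at the other end of the chain, as an alkene carbon. The aryl group, with its own fluorine, stays on C1, in the interior of the chain.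

As drawn, this reaction is an electrocyclic ring opening of a cyclobutenone to a vinylketene; a card of that class is counted over 30 such reactions that we have computed ourselves, each with a path that joins its two ends; all of them are computed here along the path that forms the new stereogenic double bond in the (Z) form, and start from a 4-fluorocyclobutenone with a group at position 3. At ωB97M-V/def2-TZVP//B3LYP-D3(BJ)/def2-SVP in the gas phase, all energies are electronic; a barrier counts from the minimum at the reactant end of the path. Eight of ten barriers of the card lie between 24.6 kcal/mol and 38.5 kcal/mol; the median is 26.0 kcal/mol. How far such an estimate carries, the members show: left out in turn and given the median of the others, they are missed by 3.0 kcal/mol on the mean; for 77% of them the estimate lies within two kcal/mol. Left out in its turn, this reaction is given 26.0 kcal/mol. Calculated, the barrier is 27.7 kcal/mol. Among the card's barriers this one lies inside the span that holds eight of ten. The estimate came out 1.7 kcal/mol too low, a miss smaller than the card's mean error of 3.0 kcal/mol. At the saddle point, C4-C3: between 2.07 Å and 2.12 Å in eight of ten of the card's reactions, 2.10 Å by the card's estimate, 2.11 Å in the calculation. By how far its bonds have changed, this is a central transition state.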